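Which bonds have to be made and which broken in `C[C:9]#[N+:3][CH2-:2].CCS[CH:1]=[CH2:5]>>CCS[C@H:1]1[C:9](C)=[N:3][CH2:2][CH2:5]1`? The step drawn here, read from left to right, is a 1,3-dipolar cycloaddition of a nitrile ylide to an alkene.

Two bonds form, C9-C1 and C2-C5, and none breaks outright. C1-C5 drops to a single bond.

What are the two molecules on the left? The nitrile ylide `[CH2-:2][N+:3]#[C:9]C` has a methyl group on C9 and a triple bond from C9 to N3. Its formal positive charge stands on N3, and its formal negative charge on the methylene end, C2. The alkene `[CH2:5]=[CH:1]SCC` is ethyl vinyl sulfide: C1 bears the ethylthio group and one hydrogen, and C5 is the terminal methylene.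

What stands on the right? The product `CCS[C@@H:1]1[CH2:5][CH2:2][N:3]=[C:9]1C` is an uncharged cyclic imine, a five-membered ring of C1, C9, N3, C2 and C5. C9, with the methyl group, is double-bonded to N3. C1 bears the ethylthio group and is a stereocentre as drawn.

Both levels are run on one set of geometries, from B3LYP-D3(BJ)/def2-SVP; all energies are electronic energies in the gas phase; reaction energies are differences between the separate, relaxed molecules of the two sides. At B3LYP-D3(BJ)/def2-SVP this step's reaction energy is -72.6 kcal/mol; at ωB97M-V/def2-TZVP it is -77.9 kcal/mol: the reaction energy shifts by -5.3 kcal/mol. Among the 262 steps counted for this class, the shift has a median of -6.6 kcal/mol, eight of ten from -7.9 kcal/mol to -5.8 kcal/mol; this step is among those counted and lies over that span. For a further step of this class, take 6.6 kcal/mol off its reaction energy at B3LYP-D3(BJ)/def2-SVP to estimate the one at ωB97M-V/def2-TZVP, usually to within 1.3 kcal/mol, as far as that span reaches from the median; what the margin covers is the shift's spread among the counted steps, not the error of either level. On this step: -72.6 kcal/mol less 6.6 kcal/mol gives -79.2 kcal/mol; the value computed at ωB97M-V/def2-TZVP is -77.9 kcal/mol; 1.3 kcal/mol apart, inside the margin; since the margin is the span's longer side, a step beyond the end nearer the median can still lie inside it.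

How often such an estimate holds was counted on some computed cases of the class; for further cases it may hold less often.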